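Question: the reactant `[H]/N=C/[C:11](=[CH2:1])[CH2:2][C:9](C)([NH2:7])[OH:8]` can fragment through two six-membered transition states; which channel has what barrier, and what sets the two saddle points apart?

Read the reactant as drawn. C9 carries four things: a methyl group, an amino group, a hydroxyl group and the methylene carbon C2. C2 is bonded to C11, which bears the terminal methylene C1 by a double bond and, on its other side, an imine group. Written with the labels of channel 2 the reactant is `[H]/N=C/[C:11](=[CH2:1])[CH2:2][C:9](C)(N)[OH:8]`, and with those of channel 1 it is `[H]/N=C/[C:11](=[CH2:1])[CH2:2][C:9](C)(O)[NH2:7]`.

The fork lies at C9. In both channels C9-C2 breaks, C2-C11 rises to a double bond, C11-C1 drops to a single bond, and C1 receives a hydrogen. In channel 2 that hydrogen is H8 of the hydroxyl group: O8-H8 breaks, C1-H8 forms, and C9-O8 rises to a double bond, which gives `C[C:9](N)=[O:8]` beside `[H]/N=C/[C:11](=[CH2:2])[CH3:1]`. In channel 1 it is H7 of the amino group: N7-H7 breaks, C1-H7 forms, and C9-N7 rises to a double bond, which gives `[H]/N=C(/C)O` beside the same `[H]/N=C/C(=C)C`. In each case the reacting atoms form a ring of six atoms at the transition state.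

From the structures alone, the forecaster reasoned that the ring is alike in both channels and that the difference should come from the donating group and the emerging product. It reasoned that a carbon-oxygen double bond would be the stronger one and that the polarised hydroxyl hydrogen should be handed over readily. The forecaster thought that the amino group remaining on C9 would stabilise the developing carbonyl, while the hydroxyl group left behind in the other channel was expected to help less. It argued that the product of the amino transfer should be the less stable tautomer, and that part of this difference would show in the barriers. The forecaster expected that the hydroxyl transfer would have the lower barrier.

On the energies, barriers are counted from the reactant as the data set optimised it on its own; unless something else is named they are given in electronic energy, in the gas phase, at B3LYP-D3/TZVP. The energies are the RGD1 data set's own, at B3LYP-D3/TZVP; the set assigned each saddle point to its reaction with a trained classifier and reports no path followed from any of them at a DFT level; bond orders and charges are ours, at B3LYP-D3(BJ)/def2-SVP on the data set's geometries. On which barrier lies below the other, the blind forecast that channel 2 would have the lower barrier holds: the barrier in electronic energy at B3LYP-D3/TZVP in the gas phase (above the reactant as the data set optimised it on its own) on channel 2, 39.7 kcal/mol, is lower than that on channel 1, 49.5 kcal/mol. As the verdict of the calculation, channel 2 has the lower barrier of the two channels told here, and the barrier in electronic energy at B3LYP-D3/TZVP in the gas phase (above the reactant as the data set optimised it on its own) of channel 2 lies 9.8 kcal/mol below that of channel 1. For the size of that gap, the blind forecast of 6.0 kcal/mol for the gap by which channel 2 would lie below the other, both barriers taken in electronic energy at B3LYP-D3/TZVP in the gas phase (above the reactant as the data set optimised it on its own), came out 3.8 kcal/mol too small.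

The two product sides come next: the reaction energy in electronic energy at B3LYP-D3/TZVP in the gas phase (between the molecules of the two sides, each as the data set optimised it on its own) on channel 1, 7.6 kcal/mol, is higher than that on channel 2, -5.6 kcal/mol.

Now the saddle points themselves; the bond orders are of Wiberg's kind, in the IAO basis, at B3LYP-D3(BJ)/def2-SVP on the data set's geometries. In channel 2, C1-H8 has made 40% of its change in bond order at the transition state of channel 2, O8-H8 has made 46% of its change in bond order, and C9-C2 has made 54% of its change in bond order. In channel 1, C1-H7 has made 31% of its change in bond order at the transition state of channel 1, N7-H7 has made 36% of its change in bond order, and C9-C2 has made 70% of its change in bond order. Within channel 1, C9-C2 is further along than N7-H7 at the transition state of channel 1, and at the transition state of channel 1, N7-H7 and C1-H7 are about equally far along. Averaged over the three bonds, the mean share of their change in bond order that the three forming and breaking bonds have made at the transition state of channel 1, 46%, and that at the transition state of channel 2, 47%, are about the same, and the transition state is central in both channels. How evenly the changes are spread is a separate matter: the synchronicity at the transition state of channel 1, 0.73, is smaller than that at the transition state of channel 2, 0.92. The bond common to both channels is C9-C2. How does its share of change at the transition state go with the barrier?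

In this pair the lower barrier in electronic energy at B3LYP-D3/TZVP in the gas phase goes with the smaller share of its change in bond order that C9-C2 has made at the transition state.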